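Let us put the step on the board as drawn: `C[S:1]Cc1cccc(F)c1.N#C[CH2:7][Br:8]>>C[S@+:1](Cc1cccc(F)c1)[CH2:7]C#N.[Br-:8]`. S1 carries a methyl group and a methylene group, and that methylene leads to a benzene ring with a fluorine meta to it. C7 is a methylene carbon that bears the cyano group and Br8. On the right, S1 has three different carbon groups and a positive formal charge, and Br8 stands alone as an anion. S1-C7 forms and C7-Br8 breaks in the same step.

The step drawn here, read from left to right, is a bimolecular alkylation of a sulfide by an alkyl halide to a sulfonium salt.

One saddle point lies between the two sides. How high is it? Which number do we mean when we say "the barrier"? How far does that number move with the kind of energy, with the level of theory on the same geometries, and with the medium?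

Unless something else is named, an energy here is an electronic energy at ωB97M-V/def2-TZVP on geometries from B3LYP-D3(BJ)/ma-def2-SVP (with p functions on hydrogen) in a conductor-like polarizable continuum model of acetonitrile, and a barrier is counted from the separated molecules; the geometries were optimised in that medium too. For the saddle point of our step, the calculation finds a 19.2 kcal/mol barrier in electronic energy above the separated molecules at ωB97M-V/def2-TZVP//B3LYP-D3(BJ)/ma-def2-SVP (with p functions on hydrogen) in a conductor-like polarizable continuum model of acetonitrile. That is our starting line on the board.

Now we go through the kinds of energy, one at a time. Zero-point energy is the vibrational energy that a molecule retains even in its lowest vibrational state. With that term counted, we have a 19.3 kcal/mol barrier in electronic energy with zero-point energy above the separated molecules at ωB97M-V/def2-TZVP//B3LYP-D3(BJ)/ma-def2-SVP (with p functions on hydrogen) in a conductor-like polarizable continuum model of acetonitrile. Enthalpy is next on the board, with a 19.6 kcal/mol barrier in enthalpy above the separated molecules at ωB97M-V/def2-TZVP//B3LYP-D3(BJ)/ma-def2-SVP (with p functions on hydrogen) in a conductor-like polarizable continuum model of acetonitrile. For free energy, the computed value is a 30.3 kcal/mol barrier in free energy (harmonic, 1 atm) above the separated molecules at ωB97M-V/def2-TZVP//B3LYP-D3(BJ)/ma-def2-SVP (with p functions on hydrogen) in a conductor-like polarizable continuum model of acetonitrile. Now we turn to the handling of the low modes, and the entry becomes a 32.0 kcal/mol barrier in free energy (low modes after Grimme, 1 atm) above the separated molecules at ωB97M-V/def2-TZVP//B3LYP-D3(BJ)/ma-def2-SVP (with p functions on hydrogen) in a conductor-like polarizable continuum model of acetonitrile. The standard state is the remaining choice, and here we write a 28.4 kcal/mol barrier in free energy (harmonic, 1 M) above the separated molecules at ωB97M-V/def2-TZVP//B3LYP-D3(BJ)/ma-def2-SVP (with p functions on hydrogen) in a conductor-like polarizable continuum model of acetonitrile beside a 30.1 kcal/mol barrier in free energy (low modes after Grimme, 1 M) above the separated molecules at ωB97M-V/def2-TZVP//B3LYP-D3(BJ)/ma-def2-SVP (with p functions on hydrogen) in a conductor-like polarizable continuum model of acetonitrile.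

Let us keep the structures and change the method on them. On the geometries optimised at B3LYP-D3(BJ)/ma-def2-SVP (with p functions on hydrogen), the saddle point's and those of the minima on both sides, the barrier in electronic energy above the separated molecules in a conductor-like polarizable continuum model of acetonitrile comes to 9.8 kcal/mol at B3LYP-D3(BJ)/ma-def2-SVP (with p functions on hydrogen), 9.8 kcal/mol at B3LYP-D3(BJ)/def2-TZVP, 17.9 kcal/mol at M06-2X/def2-TZVP, 12.9 kcal/mol at PBE0-D3(BJ)/def2-TZVP and 19.2 kcal/mol at ωB97M-V/def2-TZVP.

What does the surrounding medium do to the climb? Going from the gas phase to a conductor-like polarizable continuum model of dichloromethane at B3LYP-D3(BJ)/ma-def2-SVP (with p functions on hydrogen), both on the geometries optimised in a conductor-like polarizable continuum model of acetonitrile, in electronic energy, lowers the barrier, counted from the separated molecules, by 6.2 kcal/mol. Beside it on the board, going from the gas phase to a conductor-like polarizable continuum model of acetonitrile at B3LYP-D3(BJ)/ma-def2-SVP (with p functions on hydrogen), both on the geometries optimised in a conductor-like polarizable continuum model of acetonitrile, in electronic energy, lowers the barrier, counted from the separated molecules, by 7.1 kcal/mol. And at the end of the row, going from the gas phase to a conductor-like polarizable continuum model of water at B3LYP-D3(BJ)/ma-def2-SVP (with p functions on hydrogen), both on the geometries optimised in a conductor-like polarizable continuum model of acetonitrile, in electronic energy, lowers the barrier, counted from the separated molecules, by 7.3 kcal/mol.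

Where does the step lead? The path has a -7.1 kcal/mol reaction energy in electronic energy between the minima at the two ends of the path at B3LYP-D3(BJ)/ma-def2-SVP (with p functions on hydrogen) in a conductor-like polarizable continuum model of acetonitrile. It also has a -6.3 kcal/mol reaction energy in electronic energy between the minima at the two ends of the path at ωB97M-V/def2-TZVP//B3LYP-D3(BJ)/ma-def2-SVP (with p functions on hydrogen) in a conductor-like polarizable continuum model of acetonitrile.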